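In the ethyl member, `CC[c:7]1o[cH:4][cH:9][cH:8]1.c1coc(C[CH:2]=[O:6])c1>>CC[C@@:7]12O[C@@H:4]([CH:9]=[CH:8]1)[C@@H:2](Cc1ccco1)[O:6]2`, an ethyl group sits on C7 of the furan ring. In the bromo member, `Br[c:7]1o[cH:4][cH:9][cH:8]1.c1coc(C[CH:2]=[O:6])c1>>Br[C@@:7]12O[C@@H:4]([CH:9]=[CH:8]1)[C@@H:2](Cc1ccco1)[O:6]2`, a bromo group sits on that same carbon, and nothing else differs. The partner in both is one aldehyde, with C2 as its carbonyl carbon, O6 as its oxygen, and a methylene link to a second furan ring on C2. Two bonds form, C4-C2 and C7-O6, and they close a ring through C4, C9, C8, C7, O6 and C2, with an endo transition state in both members. As drawn, C9-C8 rises to a double bond, C4-C9 and C8-C7 each drop to a single bond, and C2-O6 drops to a single bond.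

The varied group therefore stands directly on an atom that gains a bond: C7 takes up O6. C4, the other ring carbon joined to the furan oxygen, takes up C2 and carries a hydrogen in both members. Two questions are open. What does the exchange on C7 do to the barrier, and what does it do to the transition state?

Unless something else is named, barriers are counted from the separated molecules and given in electronic energy, in the gas phase, at ωB97M-V/def2-TZVP//B3LYP-D3(BJ)/def2-SVP. In the calculation, going from the ethyl member to the bromo member raises the barrier in electronic energy above the separated molecules at ωB97M-V/def2-TZVP//B3LYP-D3(BJ)/def2-SVP in the gas phase by 3.3 kcal/mol, from 18.8 kcal/mol to 22.1 kcal/mol.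

Attention turns now to the saddle points, where the bond orders are of Wiberg's kind, in the IAO basis and the charges are IAO charges, at B3LYP-D3(BJ)/def2-SVP. The bond at the varied carbon is C7-O6, and the question is how it stands against C4-C2 in each member. C4-C2 is further along than C7-O6 at the transition state of the ethyl member, and at the transition state of the bromo member, C7-O6 is less advanced than C4-C2. What charge does the carbon bearing the group carry? The charge on C7 at the transition state of the ethyl member, 0.33 e, is more positive than that at the transition state of the bromo member, 0.22 e. Across the other reacting atoms and the bond changes as a whole, the two members are about the same in the mean share of their change in bond order that the two forming bonds have made, the charge on C4, the charge on C2, the charge on O6 and the synchronicity, all at the transition state. Where on the path do the saddle points stand? The transition state is central in both members.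

The step ends at the bridged products `CC[C@]12C=C[C@H](O1)[C@@H](Cc1ccco1)O2` and `Br[C@]12C=C[C@H](O1)[C@@H](Cc1ccco1)O2`, and for these two end points the reaction energy in electronic energy between the separate, relaxed molecules of the two sides at ωB97M-V/def2-TZVP//B3LYP-D3(BJ)/def2-SVP in the gas phase for the ethyl member, -3.2 kcal/mol, and that for the bromo member, -2.8 kcal/mol, are about the same. With the energies taken from the method that also optimised the structures, the barrier in electronic energy above the separated molecules at B3LYP-D3(BJ)/def2-SVP in the gas phase for the bromo member, 20.4 kcal/mol, is higher than that for the ethyl member, 17.7 kcal/mol.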